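`C[CH:1]=[N+:3]=[N-:5].CC(C)(C)OC[C:2]#[CH:7]`

Five atoms make the ring: C1, N3, N5, C2 and C7. That ring is where the bonds change. I write the step out as drawn: `C[CH:1]=[N+:3]=[N-:5].CC(C)(C)OC[C:2]#[CH:7]>>CC(C)(C)OC[C:2]1=[CH:7][C@H:1](C)[N:3]=[N:5]1`. C1, N3 and N5 belong to `CC=[N+]=[N-]`. C2 and C7 belong to the alkyne `[CH:7]#[C:2]COC(C)(C)C`, and C2 carries the tert-butoxymethyl group.

As drawn, from left to right, this step is a 1,3-dipolar cycloaddition of a diazo compound to an alkyne.

Two bonds form: C1-C7 and N5-C2. C1-N3 drops to a single bond, and C2-C7 drops from a triple to a double bond. The product `C[C@H:1]1[CH:7]=[C:2](COC(C)(C)C)[N:5]=[N:3]1` holds a ring of five atoms, with a methyl group on C1.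

Now I ask how high the barrier is. But what do I mean by that word? One saddle point can carry several numbers. Which kind of energy do I quote? What happens to the number on another level? And in another medium? I will take these in turn.

I fix my convention now: unless something else is named, barriers are counted from the separated molecules and given in electronic energy, in the gas phase, at ωB97M-V/def2-TZVP//B3LYP-D3(BJ)/def2-SVP. The calculation places the saddle point at a 12.4 kcal/mol barrier at ωB97M-V/def2-TZVP//B3LYP-D3(BJ)/def2-SVP in the gas phase, in electronic energy, above the separated molecules. That is my reference value.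

Next comes the zero-point energy. With it, I write down a 13.5 kcal/mol barrier at ωB97M-V/def2-TZVP//B3LYP-D3(BJ)/def2-SVP in the gas phase, in electronic energy with zero-point energy, above the separated molecules. Enthalpy is my next stop, and there I note a 13.0 kcal/mol barrier at ωB97M-V/def2-TZVP//B3LYP-D3(BJ)/def2-SVP in the gas phase, in enthalpy, above the separated molecules. Now I move on to free energy. My entry is a 25.8 kcal/mol barrier at ωB97M-V/def2-TZVP//B3LYP-D3(BJ)/def2-SVP in the gas phase, in free energy (harmonic, 1 atm), above the separated molecules. With the low modes handled, the entry is a 26.5 kcal/mol barrier at ωB97M-V/def2-TZVP//B3LYP-D3(BJ)/def2-SVP in the gas phase, in free energy (low modes after Grimme, 1 atm), above the separated molecules.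

The standard state of a free energy for dissolved molecules is the fixed concentration at which each of them is counted. On that footing, I note a 23.9 kcal/mol barrier at ωB97M-V/def2-TZVP//B3LYP-D3(BJ)/def2-SVP in the gas phase, in free energy (harmonic, 1 M), above the separated molecules. The low-mode treatment on the same footing gives a 24.6 kcal/mol barrier at ωB97M-V/def2-TZVP//B3LYP-D3(BJ)/def2-SVP in the gas phase, in free energy (low modes after Grimme, 1 M), above the separated molecules.

Now I hold the structures still and swap the level. On the geometries optimised at B3LYP-D3(BJ)/def2-SVP, the saddle point's and those of the minima on both sides, the barrier in electronic energy above the separated molecules in the gas phase comes to 9.2 kcal/mol at B3LYP-D3(BJ)/def2-SVP, 13.4 kcal/mol at B3LYP/6-31G(d), 10.9 kcal/mol at M06-2X/6-31G(d), 8.5 kcal/mol at PBE0-D3(BJ)/def2-SVP and 12.4 kcal/mol at ωB97M-V/def2-TZVP. I take the shifts one at a time. To begin, in electronic energy in the gas phase, the change from B3LYP-D3(BJ)/def2-SVP to B3LYP/6-31G(d)//B3LYP-D3(BJ)/def2-SVP raises the barrier, counted from the separated molecules, by 4.2 kcal/mol. Next, in electronic energy in the gas phase, the change from B3LYP-D3(BJ)/def2-SVP to M06-2X/6-31G(d)//B3LYP-D3(BJ)/def2-SVP raises the barrier, counted from the separated molecules, by 1.7 kcal/mol. Then, in electronic energy in the gas phase, the change from B3LYP-D3(BJ)/def2-SVP to PBE0-D3(BJ)/def2-SVP//B3LYP-D3(BJ)/def2-SVP moves the barrier, counted from the separated molecules, by 0.7 kcal/mol: the two values count as about the same.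

The medium is my final question for the barrier, and I have four shifts to go through. I start here: going from the gas phase to a conductor-like polarizable continuum model of acetonitrile at B3LYP-D3(BJ)/def2-SVP, in electronic energy, moves the barrier, counted from the separated molecules, by 1.0 kcal/mol: the two values count as about the same. I note next that going from the gas phase to the SMD (solvation model based on density) continuum model of acetonitrile at B3LYP-D3(BJ)/def2-SVP, in electronic energy, moves the barrier, counted from the separated molecules, by 0.2 kcal/mol: the two values count as about the same. I add that going from the gas phase to a conductor-like polarizable continuum model of toluene at B3LYP-D3(BJ)/def2-SVP, in electronic energy, moves the barrier, counted from the separated molecules, by 0.6 kcal/mol: the two values count as about the same. I close the list with this: going from the gas phase to the SMD (solvation model based on density) continuum model of toluene at B3LYP-D3(BJ)/def2-SVP, in electronic energy, moves the barrier, counted from the separated molecules, by 0.0 kcal/mol: the two values count as about the same.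

Now I follow the step to its product. The calculation finds a -53.2 kcal/mol reaction energy at B3LYP-D3(BJ)/def2-SVP in the gas phase, in electronic energy, between the minima at the two ends of the path. The path ends with a -57.4 kcal/mol reaction energy at ωB97M-V/def2-TZVP//B3LYP-D3(BJ)/def2-SVP in the gas phase, in electronic energy, between the minima at the two ends of the path.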